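`C=[C:8]=[CH2:3].N=[C:4]=[O:9]`

The ring of atoms in which the bonds change has four members at the saddle point, C3, C4, O9 and C8, and they belong to this reaction: `C=[C:8]=[CH2:3].N=[C:4]=[O:9]>>[H]/N=[C:4]1\[O:9][C:8](=C)[CH2:3]1`. The bonds that change in this step: a carbon-carbon bond forms, a carbon-oxygen bond forms, a carbon-carbon double bond becomes a single bond and a carbon-oxygen double bond becomes a single bond; the members of its class, steps that start from two molecules, drawn from a public data set and recomputed here, share this pattern. Membership goes by the changing bonds and by which of them share an atom, not by what else the molecules bear; the largest member has 10 non-hydrogen atoms.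

One molecule, `C=[C:8]=[CH2:3]`, is allene, a chain of three carbons joined by two double bonds. Its middle carbon, C8, bears no hydrogen and has a double bond to each neighbour: one neighbour is C3, a methylene end, and the other is an unlabelled methylene end. The other molecule, `N=[C:4]=[O:9]`, is isocyanic acid, a chain of nitrogen, carbon and oxygen. Its central carbon, C4, bears no hydrogen and has one double bond to the nitrogen, which carries a single hydrogen, and another to O9, which carries nothing else.

C3-C4 forms, joining a methylene end of allene to the central carbon of the acid. C8-O9 forms, joining the middle carbon of allene to the oxygen. C3-C8 drops to a single bond, and C4-O9 drops to a single bond. The product, `[H]/N=[C:4]1/[CH2:3][C:8](=C)[O:9]1`, has a new four-membered ring of three carbons and one oxygen. In it, C3 is a ring methylene, C4 bears the nitrogen outside the ring, C8 bears the methylene end outside the ring, and O9 links C4 to C8.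

In this class two molecules meet at the saddle point; level, geometries and harmonic frequencies: B3LYP-D3(BJ)/def2-SVP; ideal gases, 298.15 K, 1 atm each; barriers count from the separated molecules. From electronic to Gibbs free energy a barrier adds three changes: zero-point energy, thermal enthalpy, and entropy times minus the temperature. In free energy the barrier of this step reads 62.3 kcal/mol, in electronic energy 51.4 kcal/mol: they differ by the correction, +10.9 kcal/mol. Taken alone the entropy term amounts to +10.9 kcal/mol; joining two freely moving molecules into one unit at the saddle point trades translation and rotation for vibration. Counted over 181 of the class's steps, the correction has a median of +13.7 kcal/mol; the middle four fifths reach from +12.1 kcal/mol to +15.3 kcal/mol; the step told here lies under that range. To estimate a further step of this class, add 13.7 kcal/mol to its electronic barrier and expect to be within 1.6 kcal/mol, as for at least four in five counted steps. Tried on this step: 51.4 kcal/mol and 13.7 kcal/mol add up to 65.1 kcal/mol; the calculation gives 62.3 kcal/mol: 2.8 kcal/mol off, outside the margin.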